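Look at what sits on the reacting atoms in `C[C:7](=[NH:1])[O:9][CH2:8]/[CH:5]=[CH:2]/c1ccc(Cl)cc1>>C[C:7]([NH:1][C@@H:2](c1ccc(Cl)cc1)[CH:5]=[CH2:8])=[O:9]`. C7 carries a methyl group and is joined to both N1 and O9. O9 leads to the methylene carbon C8, and C8 is joined to C5. At the far end of the alkene, C2 bears the para-chlorophenyl ring. As drawn, from left to right, this step is a [3,3]-sigmatropic rearrangement of an allylic imidate to an amide (the Overman type).

Which bonds change? N1-C2 forms and O9-C8 breaks. C8-C5 rises to a double bond, and C5-C2 drops to a single bond. C7-O9 rises to a double bond, and N1-C7 drops to a single bond. At the transition state the reacting atoms form a ring of six atoms, a chair.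

What might you conclude from the structures alone? The forecaster reasoned that the aryl ring would stabilise positive character developing at C2. It thought the para chlorine would raise the barrier slightly. It expected the aryl ring to lower the barrier overall. On the energy of the step, the forecaster argued that the new amide carbonyl would matter the most. It expected that gain to outweigh the lost conjugation between alkene and aryl ring.

Now for the energies: unless the sentence names something else, read every energy as electronic energy at ωB97M-V/def2-TZVP on geometries from B3LYP-D3(BJ)/def2-SVP in the gas phase and every barrier as measured from the reactant at its lowest located minimum. How high is the climb? The calculation gives a barrier of 41.5 kcal/mol in electronic energy above the reactant at its lowest located minimum at ωB97M-V/def2-TZVP//B3LYP-D3(BJ)/def2-SVP in the gas phase. The blind forecast of 26.0 kcal/mol for the barrier in electronic energy above the reactant at its lowest located minimum at ωB97M-V/def2-TZVP//B3LYP-D3(BJ)/def2-SVP in the gas phase turned out 15.5 kcal/mol too low.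

From where do you count? The minimum at the reactant end of the path is a starting point of its own, and from there you reach a barrier of 41.5 kcal/mol in electronic energy above the minimum at the reactant end of the path at ωB97M-V/def2-TZVP//B3LYP-D3(BJ)/def2-SVP in the gas phase.

Now keep the geometries and change the level. On the geometries optimised at B3LYP-D3(BJ)/def2-SVP, the saddle point's and those of the minima on both sides, the barrier in electronic energy above the reactant at its lowest located minimum in the gas phase comes to 37.1 kcal/mol at B3LYP-D3(BJ)/def2-SVP, 35.4 kcal/mol at B3LYP-D3(BJ)/def2-TZVP, 43.2 kcal/mol at M06-2X/6-311+G(d,p), 40.6 kcal/mol at PBE0-D3(BJ)/def2-SVP and 41.5 kcal/mol at ωB97M-V/def2-TZVP. Take the geometry's own level as the reference: going from B3LYP-D3(BJ)/def2-SVP to B3LYP-D3(BJ)/def2-TZVP//B3LYP-D3(BJ)/def2-SVP, in electronic energy in the gas phase, lowers the barrier, counted from the reactant at its lowest located minimum, by 1.7 kcal/mol. Next, going from B3LYP-D3(BJ)/def2-SVP to M06-2X/6-311+G(d,p)//B3LYP-D3(BJ)/def2-SVP, in electronic energy in the gas phase, raises the barrier, counted from the reactant at its lowest located minimum, by 6.1 kcal/mol. And going from B3LYP-D3(BJ)/def2-SVP to PBE0-D3(BJ)/def2-SVP//B3LYP-D3(BJ)/def2-SVP, in electronic energy in the gas phase, raises the barrier, counted from the reactant at its lowest located minimum, by 3.5 kcal/mol.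

What happens in a continuum? Going from the gas phase to a conductor-like polarizable continuum model of acetonitrile at B3LYP-D3(BJ)/def2-SVP, in electronic energy, lowers the barrier, counted from the reactant at its lowest located minimum, by 2.6 kcal/mol, and going from the gas phase to the SMD (solvation model based on density) continuum model of acetonitrile at B3LYP-D3(BJ)/def2-SVP, in electronic energy, lowers the barrier, counted from the reactant at its lowest located minimum, by 2.0 kcal/mol. In the other medium, going from the gas phase to a conductor-like polarizable continuum model of toluene at B3LYP-D3(BJ)/def2-SVP, in electronic energy, lowers the barrier, counted from the reactant at its lowest located minimum, by 1.3 kcal/mol. Then going from the gas phase to the SMD (solvation model based on density) continuum model of toluene at B3LYP-D3(BJ)/def2-SVP, in electronic energy, moves the barrier, counted from the reactant at its lowest located minimum, by 0.7 kcal/mol: the two values count as about the same.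

Where does the step lead? The path shows a reaction energy of -10.5 kcal/mol in electronic energy between the minima at the two ends of the path at ωB97M-V/def2-TZVP//B3LYP-D3(BJ)/def2-SVP in the gas phase. It also shows a reaction energy of -11.2 kcal/mol in electronic energy between the minima at the two ends of the path at B3LYP-D3(BJ)/def2-SVP in the gas phase. The step has a reaction energy of -13.8 kcal/mol in electronic energy between the reactant and the product, each at its lowest located minimum at ωB97M-V/def2-TZVP//B3LYP-D3(BJ)/def2-SVP in the gas phase. The blind forecast of -19.0 kcal/mol for the reaction energy in electronic energy between the reactant and the product, each at its lowest located minimum at ωB97M-V/def2-TZVP//B3LYP-D3(BJ)/def2-SVP in the gas phase turned out 5.2 kcal/mol too low.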